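`Cl[c:9]1o[cH:2][cH:3][cH:7]1.C1COC([CH:6]=[O:4])O1`

Start with what the drawing settles. Chlorine stands on C9 of the furan ring, next to the ring oxygen, while C2, the other carbon bonded to that oxygen, carries only hydrogen. The aldehyde carbon C6 carries hydrogen, O4 by a double bond, and a five-membered ring with two oxygens. The step as drawn is `Cl[c:9]1o[cH:2][cH:3][cH:7]1.C1COC([CH:6]=[O:4])O1>>Cl[C@@:9]12O[C@@H:2]([CH:3]=[CH:7]1)[C@@H:6](C1OCCO1)[O:4]2`. Two bonds must form, C2-C6 and C9-O4. C3-C7 rises to a double bond, while C2-C3, C7-C9 and C6-O4 each drop to a single bond. At the transition state the reacting atoms form a ring of six atoms, on an endo path. As drawn, from left to right, this step is a hetero-Diels-Alder reaction of a diene with a heterodienophile.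

Before any number, what should this climb cost? The forecaster reasoned that the furan would have to give up its ring stabilization, and that this would be the main cost. It argued that a plain aldehyde should be only a moderate orbital partner for the furan. It thought the chlorine on C9 would also weaken reactivity at that end. The forecaster expected the barrier to carry all of these costs. The forecaster also expected the two new sigma bonds and the stabilized centre at C9 to roughly balance the loss of ring stabilization and the cost of the bridged bicycle, with the product ending downhill.

What has to be fixed before a height means anything? The terms of the count. Energies are given in electronic energy at ωB97M-V/def2-TZVP//B3LYP-D3(BJ)/def2-SVP in the gas phase and a barrier is counted from the separated molecules, unless something else is named. On that footing the calculation arrives at a 17.6 kcal/mol barrier at ωB97M-V/def2-TZVP//B3LYP-D3(BJ)/def2-SVP in the gas phase, in electronic energy, above the separated molecules. For the height of the climb, the blind forecast of 31.0 kcal/mol for the barrier in electronic energy above the separated molecules at ωB97M-V/def2-TZVP//B3LYP-D3(BJ)/def2-SVP in the gas phase turned out 13.4 kcal/mol too high.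

From where else could that climb be counted? The two partners also form a complex at the reactant end of the path. Measured from there, the saddle point shows a 22.1 kcal/mol barrier at ωB97M-V/def2-TZVP//B3LYP-D3(BJ)/def2-SVP in the gas phase, in electronic energy, above the complex of the two partners. How far apart do the two zeros lie? Counted from the complex of the two partners the barrier in electronic energy at B3LYP-D3(BJ)/def2-SVP in the gas phase is 6.4 kcal/mol higher than counted from the separated molecules. One caution: in a basis of this size each partner borrows the other's basis functions once the two are close, which lowers the complex and the transition state by a few kcal/mol against the separated molecules (basis-set superposition).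

What does a change of method do, with the structures left alone? Keeping the structures of the saddle point and of the minima on both sides as B3LYP-D3(BJ)/def2-SVP gave them, the barrier in electronic energy above the separated molecules in the gas phase is 14.6 kcal/mol at B3LYP-D3(BJ)/def2-SVP, 14.1 kcal/mol at B3LYP-D3(BJ)/6-31G(d), 14.9 kcal/mol at PBE0-D3(BJ)/def2-TZVP, 18.6 kcal/mol at ωB97X-D/6-311+G(d,p) and 17.6 kcal/mol at ωB97M-V/def2-TZVP. Each value can then be set against the starting one. Going from B3LYP-D3(BJ)/def2-SVP to B3LYP-D3(BJ)/6-31G(d)//B3LYP-D3(BJ)/def2-SVP, in electronic energy in the gas phase, moves the barrier, counted from the separated molecules, by 0.5 kcal/mol: the two values count as about the same. Likewise, going from B3LYP-D3(BJ)/def2-SVP to PBE0-D3(BJ)/def2-TZVP//B3LYP-D3(BJ)/def2-SVP, in electronic energy in the gas phase, moves the barrier, counted from the separated molecules, by 0.3 kcal/mol: the two values count as about the same. Going from B3LYP-D3(BJ)/def2-SVP to ωB97X-D/6-311+G(d,p)//B3LYP-D3(BJ)/def2-SVP, in electronic energy in the gas phase, raises the barrier, counted from the separated molecules, by 4.0 kcal/mol.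

Does a surrounding continuum change the count? At B3LYP-D3(BJ)/def2-SVP, in electronic energy, a conductor-like polarizable continuum model of acetonitrile in place of the gas phase moves the barrier, counted from the separated molecules, by 0.7 kcal/mol: the two values count as about the same, and at B3LYP-D3(BJ)/def2-SVP, in electronic energy, the SMD (solvation model based on density) continuum model of acetonitrile in place of the gas phase moves the barrier, counted from the separated molecules, by 0.5 kcal/mol: the two values count as about the same. With the second solvent, at B3LYP-D3(BJ)/def2-SVP, in electronic energy, a conductor-like polarizable continuum model of toluene in place of the gas phase moves the barrier, counted from the separated molecules, by 0.4 kcal/mol: the two values count as about the same, and at B3LYP-D3(BJ)/def2-SVP, in electronic energy, the SMD (solvation model based on density) continuum model of toluene in place of the gas phase moves the barrier, counted from the separated molecules, by 0.5 kcal/mol: the two values count as about the same.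

Where, finally, does the step lead? The path shows a -0.3 kcal/mol reaction energy at ωB97M-V/def2-TZVP//B3LYP-D3(BJ)/def2-SVP in the gas phase, in electronic energy, between the minima at the two ends of the path. Its geometry method shows a 5.3 kcal/mol reaction energy at B3LYP-D3(BJ)/def2-SVP in the gas phase, in electronic energy, between the minima at the two ends of the path. The step has a -4.7 kcal/mol reaction energy at ωB97M-V/def2-TZVP//B3LYP-D3(BJ)/def2-SVP in the gas phase, in electronic energy, between the separate, relaxed molecules of the two sides. The blind forecast of -4.0 kcal/mol for the reaction energy in electronic energy between the separate, relaxed molecules of the two sides at ωB97M-V/def2-TZVP//B3LYP-D3(BJ)/def2-SVP in the gas phase turned out 0.7 kcal/mol too high, which counts as a hit.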